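`C[n:3]1[n:6][n:1][c:8](-c2ccc(-c3ccccc3)o2)[n:9]1`

Let us begin with what the drawing gives us. A methyl group sits on N3. C8 carries a furan ring, joined through the carbon next to the furan oxygen, and the carbon on the other side of that oxygen bears a phenyl group. N6 and N1 carry no substituent. The central ring has five members. Walking round it we meet N3, N6, N1, C8 and N9.

Here is the step as we draw it: `C[n:3]1[n:6][n:1][c:8](-c2ccc(-c3ccccc3)o2)[n:9]1>>C[N-:3][N+:9]#[C:8]c1ccc(-c2ccccc2)o1.[N:6]#[N:1]`.

As drawn, from left to right, this step is a loss of dinitrogen from a 2,5-disubstituted tetrazole to a nitrile imine.

In the drawing C8-N1 and N3-N6 break. N6 and N1 leave as a pair, while C8, N9 and N3 stay as a chain, with the methyl group on N3 and the furan ring on C8.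

What should we look for on the way? The forecaster reasoned that the ring would give up its ring stabilisation on the way to the transition state. It thought that the furan ring on C8 would ease the climb somewhat by conjugating with the developing dipole. It reasoned that the methyl group on N3 would help only slightly. From these points the forecaster inferred a figure for the barrier. The forecaster expected N3-N6 to lengthen earlier than C8-N1. It judged a nitrogen-nitrogen single bond to be weak. It reasoned that C8-N1 would still keep some of the ring's character at that stage. The forecaster pictured a single event with one transition state. It expected that transition state to be central because it assumed a step close to thermoneutral or somewhat uphill.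

Let us walk the path. Barriers are counted from the minimum at the reactant end of the path; unless something else is named they are given in electronic energy, in the gas phase, at B3LYP-D3(BJ)/def2-SVP. By bond order is meant the Wiberg bond order in the IAO basis.

We put a finger on C8-N1 and N3-N6: at 2% of the stretch of the path in which the bonds change the electronic energy at B3LYP-D3(BJ)/def2-SVP in the gas phase is 9.2 kcal/mol above the minimum at the reactant end of the path, with C8-N1 at 1.38 Å (bond order 1.26), N3-N6 at 1.43 Å (1.18).

Where along the stretch does each of these two bonds reach its midpoint? C8-N1 is half changed at 47% of the stretch of the path in which the bonds change, and N3-N6 is half changed at 32% of that stretch. Turning to the sequence, the blind forecast that N3-N6 would change before C8-N1 along the path has the numbers leaning in its favour: they put N3-N6 ahead, though not by enough on every measure for a firm call. The forecast that the path would run in one stage holds: along the path the bonds change in one stage.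

Where does the transition state lie? The transition state comes at 53% of the stretch of the path in which the bonds change. The blind forecast that the transition state would be central does not hold: judged by how far the bond changes have come at the transition state, 66% on average (under 40% early, over 60% late), the transition state is late; the per cent of the stretch says where it lies on the way, which is another measure.

How high is that pass? The calculation gives a barrier in electronic energy above the minimum at the reactant end of the path at ωB97M-V/def2-TZVP//B3LYP-D3(BJ)/def2-SVP in the gas phase that comes to 51.3 kcal/mol. The path's own figure is a barrier in electronic energy above the minimum at the reactant end of the path at B3LYP-D3(BJ)/def2-SVP in the gas phase that comes to 43.5 kcal/mol. The blind forecast of 42.0 kcal/mol for the barrier in electronic energy above the minimum at the reactant end of the path at B3LYP-D3(BJ)/def2-SVP in the gas phase came out 1.5 kcal/mol too low, which counts as a hit.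

We return to C8-N1 and N3-N6 on the far side of the pass: at 76% of the stretch of the path in which the bonds change the electronic energy at B3LYP-D3(BJ)/def2-SVP in the gas phase is 37.3 kcal/mol above the minimum at the reactant end of the path, with C8-N1 at 2.14 Å (bond order 0.20), N3-N6 at 2.31 Å (0.16). At 76% of that stretch the path is not yet at its end: the energy there lies 15.8 kcal/mol above the minimum at the product end of the path. The step as a whole has a 21.5 kcal/mol reaction energy in electronic energy between the minima at the two ends of the path at B3LYP-D3(BJ)/def2-SVP in the gas phase.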